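What can be read off the drawing? The allyl member is drawn as `CC[C:7]#[N+:3][CH2-:2].C=CC[CH:4]=[CH2:9]>>C=CC[C@@H:4]1[C:7](CC)=[N:3][CH2:2][CH2:9]1`, and the trifluoromethyl member as `CC[C:7]#[N+:3][CH2-:2].FC(F)(F)[CH:4]=[CH2:9]>>CC[C:7]1=[N:3][CH2:2][CH2:9][C@@H:4]1C(F)(F)F`. The partner `[CH2-:2][N+:3]#[C:7]CC` is the same in both, with an ethyl group on C7, a methylene end at C2 and N3 between them. C9 is a methylene end in both alkenes. C7-C4 forms and C2-C9 forms, and the drawn product holds a five-membered ring. What differs between the two reactions? The group on C4 differs: allyl in one, trifluoromethyl in the other. That group sits directly on an atom that gains a bond.

What should it do to the barrier? The forecaster reasoned that the filled orbital of the common partner reaching into the empty orbital of the alkene would control the barrier. It reasoned that an alkene poorer in electrons would have the lower barrier. It thought the allyl group would behave as an ordinary saturated carbon group and leave the alkene slightly richer in electrons. The forecaster expected the trifluoromethyl group to pull the empty orbital of the alkene down. The forecaster concluded that the trifluoromethyl member would have the lower barrier, and it guessed the size of the gap.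

Energies are given in electronic energy at ωB97M-V/def2-TZVP//B3LYP-D3(BJ)/def2-SVP in the gas phase and a barrier is counted from the separated molecules, unless something else is named. The blind forecast that the trifluoromethyl member would have the lower barrier holds: the barrier in electronic energy above the separated molecules at ωB97M-V/def2-TZVP//B3LYP-D3(BJ)/def2-SVP in the gas phase for the trifluoromethyl member, 0.0 kcal/mol, is lower than that for the allyl member, 5.5 kcal/mol. As to the size of the gap, the blind forecast of 3.5 kcal/mol for the gap by which the trifluoromethyl member would lie below the other, both barriers taken in electronic energy above the separated molecules at ωB97M-V/def2-TZVP//B3LYP-D3(BJ)/def2-SVP in the gas phase, came out 2.0 kcal/mol too small, which counts as a hit. Read from the allyl member, the barrier in electronic energy above the separated molecules at ωB97M-V/def2-TZVP//B3LYP-D3(BJ)/def2-SVP in the gas phase of the allyl member lies 5.5 kcal/mol above that of the trifluoromethyl member.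

What has to be known next is how each transition state looks. Charges are IAO charges and bond orders are Wiberg bond orders in the IAO basis, at B3LYP-D3(BJ)/def2-SVP. The bond at the atom carrying the group comes up for inspection now: C7-C4 at the transition state of the allyl member, 2.44 Å, is shorter than that bond at the transition state of the trifluoromethyl member, 2.50 Å. And the bond at the methylene end of the alkene? C2-C9 at the transition state of the trifluoromethyl member, 2.54 Å, is longer than that bond at the transition state of the allyl member, 2.49 Å.

How evenly do the two bonds form within each member? C2-C9 at the transition state of the allyl member, 2.49 Å, is longer than C7-C4, 2.44 Å, and C2-C9 at the transition state of the trifluoromethyl member, 2.54 Å, is longer than C7-C4, 2.50 Å. By the calculation, at the transition state of the allyl member, C2-C9 and C7-C4 are about equally far along. In the same way, at the transition state of the trifluoromethyl member, C2-C9 and C7-C4 are about equally far along. Where on the path do these saddle points stand? The transition state is early in both members.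

What charges sit on the reacting atoms? At the atom carrying the group, the charge on C4 at the transition state of the allyl member, -0.14 e, is more positive than that at the transition state of the trifluoromethyl member, -0.22 e. At its partner in the alkene, the charge on C9 at the transition state of the allyl member, -0.33 e, is more negative than that at the transition state of the trifluoromethyl member, -0.29 e. Turning to the two ends of the other molecule, the charge on C2 at the transition state of the trifluoromethyl member, -0.27 e, is more negative than that at the transition state of the allyl member, -0.24 e, and the charge on C7 at the transition state of the trifluoromethyl member, 0.06 e, is more positive than that at the transition state of the allyl member, 0.03 e.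

Where does the step end? The reaction energy in electronic energy between the separate, relaxed molecules of the two sides at ωB97M-V/def2-TZVP//B3LYP-D3(BJ)/def2-SVP in the gas phase for the trifluoromethyl member, -80.9 kcal/mol, is lower than that for the allyl member, -78.8 kcal/mol. How much of the barrier comparison hangs on the method? The barrier in electronic energy above the separated molecules at B3LYP-D3(BJ)/def2-SVP in the gas phase for the trifluoromethyl member, -3.3 kcal/mol, is lower than that for the allyl member, 2.5 kcal/mol.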